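The question: for the step `C[C@@H:8]1[C:4](C2OCCO2)=[CH:1][CH2:3][S:7]1(=O)=O>>C/[CH:8]=[C:4](\C1OCCO1)[CH:1]=[CH2:3].O=[S:7]=O`, what do the barrier and the reaction energy come to at each level of theory available for this one saddle point?

C8-S7 and C3-S7 break, and S7 leaves with its two oxygens as `O=[S:7]=O`. C8-C4 rises to a double bond, C1-C3 rises to a double bond, and C4-C1 drops to a single bond. The ring of the reactant has five atoms: S7, C8, C4, C1 and C3. C8 carries the methyl group and C4 carries the dioxolane ring; both groups stay where they are, and the open chain that remains is `C=C/C(=C/C)C1OCCO1`. The step drawn here, read from left to right, is a cheletropic loss of sulfur dioxide from a 3-sulfolene to a diene.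

The saddle point and the minima on both sides were optimised at B3LYP-D3(BJ)/def2-SVP in the gas phase. Every other level below is a single point on those geometries. Three questions are open. How high is the barrier at the level of the geometry? What part does the dispersion term play in it? What do the two levels that lack this term give for the same saddle point?

Unless something else is named, an energy here is an electronic energy at B3LYP-D3(BJ)/def2-SVP in the gas phase, and a barrier is counted from the reactant at its lowest located minimum. For the loss of both carbon-sulfur bonds from the ring, the calculation finds a barrier in electronic energy above the reactant at its lowest located minimum at B3LYP-D3(BJ)/def2-SVP in the gas phase that comes to 19.0 kcal/mol. The two sides of the step are separated by a reaction energy in electronic energy between the separate, relaxed molecules of the two sides at B3LYP-D3(BJ)/def2-SVP in the gas phase that comes to 13.6 kcal/mol.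

Now the dispersion term. At B3LYP-D3(BJ)/def2-SVP, in electronic energy, the D3(BJ) dispersion term moves the barrier, counted from the reactant at its lowest located minimum, by 0.3 kcal/mol, which counts as about the same.

The next level keeps the basis set of the geometry's own level and leaves this term out. Its single point on the saddle point yields a barrier in electronic energy above the reactant at its lowest located minimum at B3LYP/def2-SVP//B3LYP-D3(BJ)/def2-SVP in the gas phase that comes to 18.6 kcal/mol. For the two sides of the step, the single points yield a reaction energy in electronic energy between the separate, relaxed molecules of the two sides at B3LYP/def2-SVP//B3LYP-D3(BJ)/def2-SVP in the gas phase that comes to 5.6 kcal/mol.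

The last level also leaves the term out, and it changes the basis set as well. On the saddle point, its single point comes out as a barrier in electronic energy above the reactant at its lowest located minimum at B3LYP/6-31G(d)//B3LYP-D3(BJ)/def2-SVP in the gas phase that comes to 21.6 kcal/mol. The two sides of the step stand at a reaction energy in electronic energy between the separate, relaxed molecules of the two sides at B3LYP/6-31G(d)//B3LYP-D3(BJ)/def2-SVP in the gas phase that comes to 8.8 kcal/mol. Set against the geometry's own level, the shift is this: in electronic energy in the gas phase, the change from B3LYP-D3(BJ)/def2-SVP to B3LYP/6-31G(d)//B3LYP-D3(BJ)/def2-SVP raises the barrier, counted from the reactant at its lowest located minimum, by 2.7 kcal/mol. Outside that comparison, ωB97M-V/def2-TZVP, which benchmarks usually find more accurate, gives this step a barrier of 33.6 kcal/mol and a reaction energy of +22.6 kcal/mol on the same geometries.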